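`O=[C:7]1[CH2:3][CH:2]=[CH:5][C@H:8](C2CCCC2)[O:6]1>>O=[C:7]=[O:6].C1CCC(/[CH:8]=[CH:5]/[CH:2]=[CH2:3])C1`

`O=[C:7]1[CH2:3][CH:2]=[CH:5][C@H:8](c2ccccc2Cl)[O:6]1>>O=[C:7]=[O:6].Clc1ccccc1/[CH:8]=[CH:5]/[CH:2]=[CH2:3]`

Taken from left to right as drawn, the one reaction is a retro-hetero-Diels-Alder loss of carbon dioxide from a 3,6-dihydro-2-pyranone to a diene and so is the other.

One change separates the two drawings: the group on C8 is cyclopentyl in the cyclopentyl member and 2-chlorophenyl in the 2-chlorophenyl member. Left-hand side, in both members: one molecule, a six-membered ring holding one ring oxygen. Going round it: C7, C3, C2, C5, C8, O6. C7 carries the carbonyl oxygen, C3 is a methylene, C2-C5 is the ring's double bond, and C8 bears the group and one hydrogen. Right-hand side, in both members: two molecules. One is carbon dioxide, built from C7, O6 and the carbonyl oxygen. The other is an open-chain diene running C3, C2, C5, C8. C3-C7 breaks and C8-O6 breaks. C3-C2 rises to a double bond, C5-C8 rises to a double bond, O6-C7 rises to a double bond, and C2-C5 drops to a single bond. On both sides the group sits directly on C8, one of the atoms whose bonds change: a ring carbon bonded to O6 on the left, the end of the diene on the right, with C3 as the methylene end opposite. In the 2-chlorophenyl member the chlorine sits on the ring carbon next to the one bonded to C8.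

The four numbers rest on the structures optimised at B3LYP-D3(BJ)/def2-SVP; either member's reaction energy is a difference between the separate, relaxed molecules of the two sides: right-hand side less left-hand side; lower means more negative or less positive, and a lower member is named only where the two differ by more than 1.0 kcal/mol; the reaction energies compared are electronic ones, for the gas phase.

Taken at B3LYP-D3(BJ)/def2-SVP, the reaction energy is 3.7 kcal/mol in the cyclopentyl member's case and -2.2 kcal/mol in the 2-chlorophenyl member's; the difference comes to 5.9 kcal/mol, and the lower value belongs to the 2-chlorophenyl member.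

At B3LYP-D3(BJ)/def2-TZVP the reaction energy of the cyclopentyl member is -3.6 kcal/mol and that of the 2-chlorophenyl member -8.6 kcal/mol: a difference of 5.0 kcal/mol, and the 2-chlorophenyl member lies lower.

The difference, the 2-chlorophenyl member's reaction energy less the cyclopentyl member's, is what a formal exchange would cost or give: the 2-chlorophenyl member's reaction forwards together with the cyclopentyl member's backwards.

The cyclopentyl member's reaction energy shifts by -7.3 kcal/mol between B3LYP-D3(BJ)/def2-SVP and B3LYP-D3(BJ)/def2-TZVP; the 2-chlorophenyl member's shifts by -6.4 kcal/mol; the difference between the two changes by 0.9 kcal/mol, from -5.9 kcal/mol to -5.0 kcal/mol.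

Within the class (387 counted pairs from 306 reactions), the median shift of a reaction energy is 6.6 kcal/mol in size, the median change of a difference 0.3 kcal/mol; eight in ten differences change by 0.8 kcal/mol or less; 285 pairs can be ranked at B3LYP-D3(BJ)/def2-SVP, and at B3LYP-D3(BJ)/def2-TZVP the ranking is unchanged in 259, reversed in none and lost, as too close, in 26; this pair is part of that count.

Given a further pair from this class, the difference at B3LYP-D3(BJ)/def2-SVP serves as the estimate at B3LYP-D3(BJ)/def2-TZVP, to within 0.8 kcal/mol eight times out of ten; the ranking is kept in 259 of 285 ranked pairs; single reaction energies are shifted at least twice as much, 6.6 kcal/mol against 0.3 kcal/mol in the median; agreement between the two settings is counted; the accuracy of either level is a separate matter.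

In this pair the difference changes by 0.9 kcal/mol, outside the rule's 0.8 kcal/mol; the ranking is the same both times: the 2-chlorophenyl member lies lower at B3LYP-D3(BJ)/def2-SVP and at B3LYP-D3(BJ)/def2-TZVP.

How often such an estimate holds was counted on some computed cases of the class; for further cases it may hold less often.

On the same geometries the more reliable ωB97M-V/def2-TZVP gives reaction energies of +3.7 kcal/mol for the cyclopentyl member and -0.3 kcal/mol for the 2-chlorophenyl member. Whether the step for the cyclopentyl member is uphill or downhill therefore depends on the level.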